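The 2-chlorophenyl member: `C/[N+:3]([O-:2])=[CH:7]/c1ccccc1Cl.FC(F)(F)[C:8]#[CH:5]>>C[N:3]1[O:2][C:8](C(F)(F)F)=[CH:5][C@H:7]1c1ccccc1Cl`

The 3-chlorophenyl member: `C/[N+:3]([O-:2])=[CH:7]/c1cccc(Cl)c1.FC(F)(F)[C:8]#[CH:5]>>C[N:3]1[O:2][C:8](C(F)(F)F)=[CH:5][C@@H:7]1c1cccc(Cl)c1`

One class holds both reactions shown: taken from left to right as drawn, either one is a 1,3-dipolar cycloaddition of a nitrone to an alkyne.

The single change between the two structures is the place of the chlorine atom on the aryl ring: in the 2-chlorophenyl member it stands on the ring carbon adjacent to the ring carbon attached to C7, and in the 3-chlorophenyl member one ring carbon lies between those two positions. On the left-hand side of each reaction stand two molecules. One is the nitrone, in which N3 carries a methyl group, a formal positive charge and O2, which bears a formal negative charge; N3 is double-bonded to C7, and C7 carries the chlorophenyl ring and one hydrogen. The other is an alkyne, with C8 triple-bonded to C5; C8 carries the trifluoromethyl group and C5 a hydrogen. On the right-hand side stands one molecule, with a five-membered ring of N3, O2, C8, C5 and C7 and no formal charges. Its new bonds, the same in both members, are C7-C5 and O2-C8. The C7-N3 double bond drops to a single bond, and C5-C8 is a double bond on the right-hand side where the left-hand side has a triple bond. The chlorophenyl ring is bonded to C7, an atom whose bonds change, on both sides; the chlorine stands further off, on that ring, on both sides of both members.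

What is compared throughout is the electronic reaction energy in the gas phase; both reaction energies are defined alike: the difference between the separate, relaxed molecules of the two sides, with the left-hand side subtracted; reaction energies are ranked with their signs, the more negative being the lower, and not ranked at 1.0 kcal/mol or less apart; the four numbers rest on the structures optimised at B3LYP-D3(BJ)/def2-SVP.

Taken at B3LYP-D3(BJ)/def2-SVP, the reaction energy is -48.9 kcal/mol in the 2-chlorophenyl member's case and -47.7 kcal/mol in the 3-chlorophenyl member's: the 2-chlorophenyl member is lower in reaction energy by 1.2 kcal/mol.

At ωB97M-V/def2-TZVP the 2-chlorophenyl member shows a reaction energy of -52.4 kcal/mol, the 3-chlorophenyl member one of -50.5 kcal/mol; the difference comes to 1.9 kcal/mol, and the lower value belongs to the 2-chlorophenyl member.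

Run the 3-chlorophenyl member's reaction forwards and the 2-chlorophenyl member's backwards, on paper: the energy of that exchange is the 3-chlorophenyl member's reaction energy less the 2-chlorophenyl member's.

As the level changes, the 2-chlorophenyl member's reaction energy shifts by -3.5 kcal/mol, the 3-chlorophenyl member's by -2.8 kcal/mol; the difference was +1.2 kcal/mol and becomes +1.9 kcal/mol: a change of 0.7 kcal/mol.

In this class, where 474 pairs of 451 reactions are counted, by size, reaction energies shift by 1.0 kcal/mol in the median and differences change by 0.7 kcal/mol; eight in ten differences change by no more than 1.9 kcal/mol; 310 pairs can be ranked at B3LYP-D3(BJ)/def2-SVP, and at ωB97M-V/def2-TZVP the ranking is unchanged in 280, reversed in 1 and lost, as too close, in 29; the pairs counted for the class include this pair.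

In the case of one more pair from this class, the difference at B3LYP-D3(BJ)/def2-SVP serves as the estimate at ωB97M-V/def2-TZVP, to within 1.9 kcal/mol eight times out of ten; in 280 of the 310 ranked pairs the lower member stays the same; single reaction energies are shifted more, but less than twice as much: 1.0 kcal/mol against 0.7 kcal/mol in the median; whether either level is right in itself, these counts do not say.

Held against that rule, this pair's difference changes by 0.7 kcal/mol, within the rule's 1.9 kcal/mol; and the 2-chlorophenyl member keeps the lower reaction energy from B3LYP-D3(BJ)/def2-SVP to ωB97M-V/def2-TZVP.

How often such an estimate holds was counted on some computed cases of the class; for further cases it may hold less often.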